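The question is what number stands for the barrier of the step `O=C1CC[N+:2](=[CH2:5])[N-:4]1.CCC[CH:6]=[CH2:1]>>CCC[C@H:6]1[N:4]2C(=O)CC[N:2]2[CH2:5][CH2:1]1`, and from which starting point and at which level of theory it is counted. In `[CH2:5]=[N+:2]1CCC(=O)[N-:4]1` the methylene end C5 is double-bonded to the positively charged N2, and N2 is bonded to the negatively charged N4, which carries the carbonyl group of the five-membered ring. In `[CH2:1]=[CH:6]CCC` the propyl group stands on C6, and C1 is a bare methylene end. The bonds C5-C1 and N4-C6 form, while C5-N2 and C1-C6 each drop to a single bond. The product `CCC[C@@H]1CCN2CCC(=O)N12` has two five-membered rings that share the nitrogen-nitrogen bond. The step drawn here, read from left to right, is a 1,3-dipolar cycloaddition of an azomethine imine to an alkene.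

The forecaster reasoned that the carbonyl group would stabilise the dipole and that the alkene would bring no activation, and it inferred the height of its barrier from those two features. It expected a reaction that releases energy, with a carbon-carbon pi bond and a delocalised dipole traded for two new sigma bonds. It reasoned that the charge separation would disappear as well. The forecaster thought that the lost conjugation of the dipole would temper that release.

For the energies that come next, unless something else is named, barriers are counted from the separated molecules and given in electronic energy, in the gas phase, at ωB97M-V/def2-TZVP//B3LYP-D3(BJ)/def2-SVP. The transition state computed for this step is the endo one; the exo one lies lower in energy. The calculation gives a 9.5 kcal/mol barrier in electronic energy above the separated molecules at ωB97M-V/def2-TZVP//B3LYP-D3(BJ)/def2-SVP in the gas phase. On the height of that climb, the blind forecast of 21.0 kcal/mol for the barrier in electronic energy above the separated molecules at ωB97M-V/def2-TZVP//B3LYP-D3(BJ)/def2-SVP in the gas phase came out 11.5 kcal/mol too high.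

So far the count has started from the separated molecules. The two partners also form a complex, and from that minimum the same saddle point stands at a 15.9 kcal/mol barrier in electronic energy above the complex of the two partners at ωB97M-V/def2-TZVP//B3LYP-D3(BJ)/def2-SVP in the gas phase. The distance between the two zeros can also be stated directly. Counted from the complex of the two partners the barrier in electronic energy at B3LYP-D3(BJ)/def2-SVP in the gas phase is 7.8 kcal/mol higher than counted from the separated molecules. Keep basis-set superposition in mind: with a double-zeta basis, partners that sit close use each other's basis functions, so the complex and the saddle point both come out a few kcal/mol too low relative to the separated molecules.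

The second thing that varies is the level of theory, on fixed structures. One set of structures, the saddle point and the minima on both sides as optimised at B3LYP-D3(BJ)/def2-SVP, gives a barrier in electronic energy above the separated molecules in the gas phase of 4.3 kcal/mol at B3LYP-D3(BJ)/def2-SVP, 8.9 kcal/mol at B3LYP-D3(BJ)/def2-TZVP, 8.0 kcal/mol at M06-2X/6-311+G(d,p), 6.3 kcal/mol at ωB97X-D/def2-SVP and 9.5 kcal/mol at ωB97M-V/def2-TZVP. One comparison at a time, in electronic energy in the gas phase, the change from B3LYP-D3(BJ)/def2-SVP to B3LYP-D3(BJ)/def2-TZVP//B3LYP-D3(BJ)/def2-SVP raises the barrier, counted from the separated molecules, by 4.6 kcal/mol. Likewise, in electronic energy in the gas phase, the change from B3LYP-D3(BJ)/def2-SVP to M06-2X/6-311+G(d,p)//B3LYP-D3(BJ)/def2-SVP raises the barrier, counted from the separated molecules, by 3.7 kcal/mol. In the third comparison, in electronic energy in the gas phase, the change from B3LYP-D3(BJ)/def2-SVP to ωB97X-D/def2-SVP//B3LYP-D3(BJ)/def2-SVP raises the barrier, counted from the separated molecules, by 2.0 kcal/mol.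

What remains is where the step leads. The blind forecast of -36.0 kcal/mol for the reaction energy in electronic energy between the separate, relaxed molecules of the two sides at ωB97M-V/def2-TZVP//B3LYP-D3(BJ)/def2-SVP in the gas phase came out 10.9 kcal/mol too high. The step has a reaction energy that comes to -46.9 kcal/mol in electronic energy between the separate, relaxed molecules of the two sides at ωB97M-V/def2-TZVP//B3LYP-D3(BJ)/def2-SVP in the gas phase. The path has a reaction energy that comes to -40.2 kcal/mol in electronic energy between the minima at the two ends of the path at ωB97M-V/def2-TZVP//B3LYP-D3(BJ)/def2-SVP in the gas phase. The same path shows a reaction energy that comes to -36.8 kcal/mol in electronic energy between the minima at the two ends of the path at B3LYP-D3(BJ)/def2-SVP in the gas phase.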